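`COC(=O)C[C:8]#[N+:7][S-:6].c1csc([C:9]#[CH:1])c1`

Two bonds have to be made here, and none has to be cut: C8-C9 forms between the carbon end of a three-atom chain and the substituted carbon of a triple bond, and S6-C1 forms between the sulfur end of that chain and the terminal carbon of the same triple bond. Every atom of the two reactants stands in the product. The whole change, with labels on the reacting atoms, is `COC(=O)C[C:8]#[N+:7][S-:6].c1csc([C:9]#[CH:1])c1>>COC(=O)C[c:8]1[n:7][s:6][cH:1][c:9]1-c1cccs1`.

The three-atom chain lies in `COC(=O)C[C:8]#[N+:7][S-:6]`. C8 is triple-bonded to N7, N7 carries a positive formal charge, and S6, bonded to N7, carries a negative one. On its other side C8 bears a methylene group, and that methylene group carries a methyl ester. The partner, `c1csc([C:9]#[CH:1])c1`, is a thiophene with a carbon-carbon triple bond on the ring carbon next to the ring sulfur. C9 is the carbon of the triple bond attached to the thiophene ring, and C1 is the other carbon of that bond and carries a hydrogen.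

The product, `COC(=O)C[c:8]1[n:7][s:6][cH:1][c:9]1-c1cccs1`, is an isothiazole. Its new ring has five atoms: one sulfur, one nitrogen and three carbons. Round that ring the atoms run S6, N7, C8, C9, C1. C8-N7 and C9-C1, each drawn as a triple bond in its reactant, are ring bonds of the product as drawn. C8 still bears the methylene group with its methyl ester and stands between N7 and C9. C9 still bears the thiophene ring, attached through the same ring carbon as in the reactant, and stands between C8 and C1. C1 still carries its hydrogen and stands between C9 and S6.

As drawn, this reaction is a 1,3-dipolar cycloaddition of a nitrile sulfide to an alkyne; a card of that class is counted over 59 such reactions that we have computed ourselves, each with a path that joins its two ends; all of them are computed here along the path that bonds the substituted carbon of the alkyne to the carbon end of the dipole, and vary in the group on the nitrile sulfide's carbon and in the group on the triple bond; of this reaction the same holds, and the card was counted without it. At ωB97M-V/def2-TZVP//B3LYP-D3(BJ)/def2-SVP in the gas phase, all energies are electronic; a barrier counts from the separated molecules. From 5.0 kcal/mol to 13.3 kcal/mol run the middle eight tenths of the card's barriers; their median, 6.8 kcal/mol, is what the card estimates for this reaction. How far such an estimate carries, the members show: left out in turn and given the median of the others, they are missed by 3.2 kcal/mol on the mean; for 37% of them the estimate lies within two kcal/mol. Calculated, this reaction's barrier is 8.3 kcal/mol. That lies inside the span of the card's middle eight tenths. The estimate came out 1.5 kcal/mol too low, a miss smaller than the card's mean error of 3.2 kcal/mol. At the saddle point, C8-C9: between 2.31 Å and 2.45 Å in eight of ten of the card's reactions, 2.40 Å in their median, which is the estimate, 2.36 Å in the calculation, 0.04 Å apart; S6-C1: between 2.55 Å and 2.75 Å in eight of ten of the card's reactions, 2.65 Å in their median, which is the estimate, 2.58 Å in the calculation, 0.07 Å apart. S6-C1 is the longer of the two forming bonds in the card's estimate and in the calculation alike. By how far its bonds have changed, this is an early transition state.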